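The bonds to be made and broken carry their atom labels in `FC(F)(F)[C:9]#[N+:8][N-:2]c1ccccc1.C[CH:4]=[O:7]>>C[C@@H:4]1[N:2](c2ccccc2)[N:8]=[C:9](C(F)(F)F)[O:7]1`. As drawn, from left to right, this step is a 1,3-dipolar cycloaddition of a nitrile imine to a carbonyl group. Two bonds are new on the product side: C9-O7 and N2-C4. No connection between atoms is gone there; two multiple bonds of the left side appear with a lower drawn order instead. C9-N8, a triple bond in the nitrile imine, drops to a double bond. O7-C4, the double bond of the carbonyl group, drops to a single bond.

On the left stand two molecules. One is the nitrile imine, a chain of the three atoms C9, N8 and N2, with a formal positive charge on N8 and a formal negative charge on N2. A trifluoromethyl group stands on C9 and a phenyl ring on N2. The other molecule is acetaldehyde, in which the carbonyl carbon C4 bears a methyl group and a hydrogen, and O7 is the carbonyl oxygen. The new bonds join the two ends of the chain to the two atoms of the carbonyl group: C9 takes the oxygen O7, and N2 takes the carbon C4. On the right stands one molecule, drawn without formal charges: a five-membered ring of C4, N2, N8, C9 and O7. C4 is a stereocentre in this ring, and the drawing shows one of its two mirror-image forms.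

Throughout this class two molecules become one; a single level serves throughout, B3LYP-D3(BJ)/def2-SVP in the gas phase, for geometries and harmonic frequencies too; each reaction energy is the difference between the separate, relaxed molecules of the two sides: what the product side has, less what the reactant side has; 298.15 K, every species an ideal gas at 1 atm. This step's reaction energy is -52.4 kcal/mol in electronic energy and -34.1 kcal/mol in free energy: a correction of +18.3 kcal/mol. +14.8 kcal/mol is the entropy term by itself: two freely moving molecules have become one, which trades translation and rotation for vibration; beside the entropy term stands +3.5 kcal/mol of zero-point energy and thermal enthalpy. Across all classes, over 22,021 computed steps in which two molecules become one (none larger than 28 non-hydrogen atoms), the correction has a median of +18.1 kcal/mol, and four in five lie between +16.1 kcal/mol and +19.7 kcal/mol; for a similar step of a class not counted here: add 18.1 kcal/mol to its electronic reaction energy; margin 2.0 kcal/mol. That margin comes from the classes counted, most of them cycloadditions, and does not hold for every class: many steps that join two molecules add only about 15 kcal/mol. In this class by itself 67 steps are counted: a median correction of +19.0 kcal/mol, with four in five from +17.7 kcal/mol to +20.1 kcal/mol; this step's own correction lies inside that range. With the class known, add 19.0 kcal/mol to a further step's electronic reaction energy to get the one in free energy, with a margin of 1.3 kcal/mol, as far as that range reaches from the median; such a margin covers the correction alone and says nothing of how accurate either reaction energy is. On this step, by the count of molecules alone, -52.4 kcal/mol plus 18.1 kcal/mol gives -34.3 kcal/mol, 0.2 kcal/mol from the computed -34.1 kcal/mol: inside the count's margin of 2.0 kcal/mol. Worked with the class's median, -52.4 kcal/mol plus 19.0 kcal/mol comes to -33.4 kcal/mol, 0.7 kcal/mol from the computed -34.1 kcal/mol, inside the class's margin of 1.3 kcal/mol; on this step the rule by the count of molecules is the closer of the two.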